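Two starting materials, drawn with their reacting atoms labelled: `CC[C@@:5]1(c2cc(F)cc(F)c2)[CH2:9][C:6](=O)[O:8]1` and `CC[C@:5]1(C(F)(F)F)[CH2:9][C:6](=O)[O:8]1`. Both are four-membered rings. In each, C5 carries an ethyl group and the group that varies, 3,5-difluorophenyl in one member and trifluoromethyl in the other. C5 is also bonded to the ring oxygen O8 and to the ring methylene C9, and C6, the carbonyl carbon, links O8 and C9. The ethyl group, the ring and the carbonyl are common to both, and the one swap sits directly on C5, a reacting atom.

The step itself, for the 3,5-difluorophenyl member, is `CC[C@@:5]1(c2cc(F)cc(F)c2)[CH2:9][C:6](=O)[O:8]1>>CC[C:5](c1cc(F)cc(F)c1)=[CH2:9].O=[C:6]=[O:8]`. The trifluoromethyl member gives `[CH2:9]=[C:5](CC)C(F)(F)F` and the same `O=[C:6]=[O:8]`. Read the arrow bond by bond: C5-O8 breaks and C9-C6 breaks, C9-C5 rises to a double bond in the alkene, and O8-C6 rises to a double bond in carbon dioxide. One ring gives two molecules.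

What I want to know before planning anything: how high is the barrier with each group, what does the swap on C5 do to the two breaking bonds, and where does each step end?

Barriers are counted from the reactant at its lowest located minimum; unless something else is named they are given in electronic energy, in the gas phase, at ωB97M-V/def2-TZVP//B3LYP-D3(BJ)/def2-SVP. From the 3,5-difluorophenyl member to the trifluoromethyl member the barrier in electronic energy above the reactant at its lowest located minimum at ωB97M-V/def2-TZVP//B3LYP-D3(BJ)/def2-SVP in the gas phase goes up by 4.4 kcal/mol, from 40.2 kcal/mol to 44.6 kcal/mol. The geometry calculation has its own figures: the barrier in electronic energy above the reactant at its lowest located minimum at B3LYP-D3(BJ)/def2-SVP in the gas phase for the trifluoromethyl member, 39.3 kcal/mol, is higher than that for the 3,5-difluorophenyl member, 34.0 kcal/mol.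

Now to the transition states, and a word on terms: by bond order is meant the Wiberg bond order in the IAO basis, at B3LYP-D3(BJ)/def2-SVP. The swap sits on C5, and C5-O8 is the breaking bond attached there. How long has it stretched? C5-O8 at the transition state of the trifluoromethyl member, 2.13 Å, is shorter than that bond at the transition state of the 3,5-difluorophenyl member, 2.23 Å. C9 is bonded to C5 as well, and the other breaking bond starts from C9. And C9-C6, on the far side of the ring from O8? C9-C6 at the transition state of the trifluoromethyl member, 1.80 Å, is longer than that bond at the transition state of the 3,5-difluorophenyl member, 1.73 Å.

Which of the two has come further within each member? At the transition state of the 3,5-difluorophenyl member, C9-C6 is less advanced than C5-O8, and C5-O8 is further along than C9-C6 at the transition state of the trifluoromethyl member. How far has the pair come on average? The mean share of their change in bond order that the two breaking bonds have made at the transition state of the 3,5-difluorophenyl member, 58%, and that at the transition state of the trifluoromethyl member, 61%, are about the same. How evenly do the two bonds change? The synchronicity at the transition state of the trifluoromethyl member, 0.72, is larger than that at the transition state of the 3,5-difluorophenyl member, 0.59. Placed along the path, the transition state of the 3,5-difluorophenyl member is central, and the transition state of the trifluoromethyl member is late.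

Where does each step end? The reaction energy in electronic energy between the separate, relaxed molecules of the two sides at ωB97M-V/def2-TZVP//B3LYP-D3(BJ)/def2-SVP in the gas phase for the 3,5-difluorophenyl member, -6.5 kcal/mol, is higher than that for the trifluoromethyl member, -8.3 kcal/mol.

Does the C9-C6 distance at the transition state go along with the barrier here?

In this pair the lower barrier in electronic energy above the reactant at its lowest located minimum at ωB97M-V/def2-TZVP//B3LYP-D3(BJ)/def2-SVP in the gas phase goes with the shorter C9-C6 distance at the transition state.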